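A forecaster working blind has the drawn structures, the list of bonds that change, the level and the medium, and sees no number of the calculation. The reaction in front of it is `[CH3:5][OH:4].CC(C)/[CH:2]=[N:1]/C>>[CH2:5]=[O:4].CC(C)[CH2:2][NH:1]C`. As drawn, from left to right, this step is an uncatalysed transfer of two hydrogens from an alcohol to an imine. Partner A is `[CH3:5][OH:4]`, which bears O4, C5, H4 and H5, and partner B is `C/[N:1]=[CH:2]/C(C)C`, which bears N1 and C2.

The drawing alone settles a good deal. In partner A, C5 carries O4, H5 and two further hydrogens, and O4 carries H4. In partner B, C2 and N1 share a double bond; C2 also bears an isopropyl group and one hydrogen, and N1 bears a methyl group. Two bonds break, H5-C5 and O4-H4, and two form, H5-C2 and H4-N1. C5-O4 rises to a double bond and C2-N1 drops to a single bond. The products are `C=O` and `CNCC(C)C`.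

The forecaster reasoned from these structures alone. H4 was expected to move to N1 as a proton, and H5 was expected to move to C2 as a hydride. The forecaster judged the electronics unfavourable. The forecaster reasoned that partner A should be a poor hydride donor because the carbonyl compound it yields would be the least stabilised of its kind. The forecaster thought that the isopropyl group would donate electrons to the carbon that must receive H5. The shift of H5 between two carbons was expected to be the hard part, since it should distort both fragments. The forecaster concluded that the free-energy barrier should also include the entropic cost of bringing the two molecules into a cyclic arrangement.

The position of the transition state was argued from the energy of the step. The forecaster reasoned that dehydrogenating partner A should cost more than hydrogenating the carbon-nitrogen double bond would return. The step was therefore expected to be uphill. The forecaster inferred that an uphill step should shift the transition state toward the product side. H5 was expected to stand past the midpoint of its transfer, with the bond forming to C2 somewhat shorter than the bond breaking from C5. The proton transfer from O4 to N1 was expected to be similarly advanced. The forecaster concluded that the transition state should be late.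

The calculation now takes over, beginning with the height of the step. What follows is free energy (low modes after Grimme, 1 atm) at ωB97M-V/def2-TZVP on geometries from B3LYP-D3(BJ)/def2-SVP in the gas phase wherever nothing else is named, with each barrier counted from the separated molecules. The climb to the saddle point comes out as a 40.3 kcal/mol barrier in free energy (low modes after Grimme, 1 atm) above the separated molecules at ωB97M-V/def2-TZVP//B3LYP-D3(BJ)/def2-SVP in the gas phase. The blind forecast of 42.0 kcal/mol for the barrier in free energy (low modes after Grimme, 1 atm) above the separated molecules at ωB97M-V/def2-TZVP//B3LYP-D3(BJ)/def2-SVP in the gas phase was 1.7 kcal/mol too high, which counts as a hit. Across the whole step the calculation returns a reaction energy of 2.1 kcal/mol in free energy (low modes after Grimme, 1 atm) between the separate, relaxed molecules of the two sides at ωB97M-V/def2-TZVP//B3LYP-D3(BJ)/def2-SVP in the gas phase.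

The saddle point itself has a single imaginary frequency of 1004i cm-1. Along the path the bonds change in one stage. The geometry can be followed one hydrogen at a time. The finished bond on C2 shows an H5-C2 distance of 1.12 Å at the product end of the path, and the optimised saddle point has an H5-C2 distance of 1.54 Å at the transition state. The forecast of 1.33 Å for H5-C2 was 0.21 Å too short. On the side of the donating carbon, the path opens with an H5-C5 distance of 1.11 Å at the reactant end of the path and the saddle point has an H5-C5 distance of 1.28 Å at the transition state. The forecast of 1.42 Å for H5-C5 was 0.14 Å too long. The other hydrogen opens on oxygen with an O4-H4 distance of 0.98 Å at the reactant end of the path and ends on nitrogen with an H4-N1 distance of 1.02 Å at the product end of the path. Its two contacts at the saddle point are an O4-H4 distance of 1.39 Å at the transition state and an H4-N1 distance of 1.13 Å.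

The motion across the saddle point involves all four bonds. Of the stretching of the four forming and breaking bonds in the imaginary mode, O4-H4 makes up 35%, and of the stretching of the four forming and breaking bonds in the imaginary mode, H5-C2 makes up 30%. Of the stretching of the four forming and breaking bonds in the imaginary mode, H5-C5 makes up 21%, and of the stretching of the four forming and breaking bonds in the imaginary mode, H4-N1 makes up 14%.

The charges are IAO charges and the bond orders are of Wiberg's kind, in the IAO basis, at B3LYP-D3(BJ)/def2-SVP. The frontier orbitals of the two partners offer two pairings: the gap from the HOMO of partner B to the LUMO of partner A at B3LYP-D3(BJ)/def2-SVP, 8.1 eV, is larger than the gap from the HOMO of partner A to the LUMO of partner B at B3LYP-D3(BJ)/def2-SVP, 7.3 eV. Partner A has taken up 0.05 e of charge at the transition state, and partner B has given up 0.05 e of charge at the transition state. On the carbon of partner A, the calculation has -0.16 e on C5 at the reactant end of the path, set beside -0.04 e on C5 at the transition state.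

How far has each bond come? The bonds to H5 appear as H5-C2 with a bond order of 0.32 and H5-C5 with a bond order of 0.60. The bonds to H4 appear as H4-N1 with a bond order of 0.62 and O4-H4 with a bond order of 0.27. H5-C2 has made 35% of its change in bond order, and H5-C5 has made 37% of its change in bond order. H4-N1 has made 65% of its change in bond order, and O4-H4 has made 67% of its change in bond order. The two transfers are thus less evenly advanced than the forecaster expected, with H4 ahead of H5. Over the whole set, the four forming and breaking bonds have made 51% of their change in bond order on average. The blind forecast that the transition state would be late does not hold: the saddle point is central.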